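I start with what is drawn. The reactant is `Br[c:11]1c[cH:9][cH:1][cH:4][c:6]1[O:10][CH2:2][CH:3]=[CH2:12]`. A six-membered carbon ring carries two groups side by side. C11 bears the bromine. C6 bears the ether oxygen O10. From O10 hangs a three-carbon chain: the methylene C2, then C3, then the terminal methylene C12, with a double bond drawn between C3 and C12. On the other side of C6 sits C4, which carries only a hydrogen. So the bromine is on one neighbour of C6 and the open position is on the other.

Now the product, `Br[C:11]1=C[CH:9]=[CH:1][C@@H:4]([CH2:12][CH:3]=[CH2:2])[C:6]1=[O:10]`. C4 has become a carbon with four single bonds and holds the chain through C12. O10 is a carbonyl oxygen on C6. I list the changes. C4-C12 forms. O10-C2 breaks. C6-O10 rises to a double bond. C2-C3 rises to a double bond. C3-C12 drops to a single bond. The atoms C4, C6, O10, C2, C3 and C12 make up the ring of six at the transition state, and its shape is a chair.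

What would one expect with nothing but these drawings? The forecaster reasoned that the bromine would matter little for the barrier, since it stands on the side of C6 away from C4. It reasoned that the main cost should be what the ring gives up when C4 takes on a fourth single bond. From that it expected a barrier above that of a comparable open-chain shift. The forecaster thought the product should lie above the reactant, so the transition state would be late. It argued that cleaving the ether and building the carbonyl should be easier than forcing the ring carbon out of its plane, so O10-C2 would change before C4-C12. It still expected one stage for the whole path.

Now I walk the path. I fix my conventions once: what follows is electronic energy at B3LYP-D3(BJ)/def2-SVP in the gas phase wherever nothing else is named, with each barrier counted from the minimum at the reactant end of the path. Also, the bond orders are of Wiberg's kind, in the IAO basis and the charges are IAO charges.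

I look at the two key bonds near the reactant end of the stretch. In the calculation, at 2% of the stretch of the path in which the bonds change the electronic energy at B3LYP-D3(BJ)/def2-SVP in the gas phase is 10.2 kcal/mol above the minimum at the reactant end of the path, with C4-C12 at 2.63 Å (bond order 0.05), O10-C2 at 1.52 Å (0.86).

Next question: where is the top? By position on the path, the transition state comes at 53% of the stretch of the path in which the bonds change. The blind forecast that the transition state would be late does not hold: judged by how far the bond changes have come, the transition state is central.

How high is it? The climb comes out as a 30.4 kcal/mol barrier in electronic energy above the minimum at the reactant end of the path at B3LYP-D3(BJ)/def2-SVP in the gas phase. Beside it stands a 37.2 kcal/mol barrier in electronic energy above the minimum at the reactant end of the path at ωB97M-V/def2-TZVP//B3LYP-D3(BJ)/def2-SVP in the gas phase. On the height, the blind forecast of 33.0 kcal/mol for the barrier in electronic energy above the minimum at the reactant end of the path at B3LYP-D3(BJ)/def2-SVP in the gas phase was 2.6 kcal/mol too high.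

I move past the top and check the same two bonds again. There, at 76% of the stretch of the path in which the bonds change the electronic energy at B3LYP-D3(BJ)/def2-SVP in the gas phase is 25.8 kcal/mol above the minimum at the reactant end of the path, with C4-C12 at 1.93 Å (bond order 0.65), O10-C2 at 2.37 Å (0.10).

Now the sequence. For the ether bond, O10-C2 is half changed at 37% of the stretch of the path in which the bonds change. For the new carbon-carbon bond, C4-C12 is half changed at 62% of that stretch. The blind forecast that O10-C2 would change before C4-C12 along the path holds: along the path C4-C12 lags behind O10-C2.

One thing is left, the number of stages. As to that, the forecast that the path would run in one stage holds: the path runs in one stage.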